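`C[C:9](=O)[OH:7].C=[C:3]=[CH:1]C`

Four atoms carry the whole event, and they close a ring at the transition state: C9, C3, C1 and O7. C9 is the carbonyl carbon of the acid `C[C:9](=O)[OH:7]`, and O7 is the hydroxyl oxygen bound to it. C3 is the middle carbon of the allene `C=[C:3]=[CH:1]C`, and C1 is its neighbour that bears the methyl group. With labels the reaction is `C[C:9](=O)[OH:7].C=[C:3]=[CH:1]C>>C=[C:3]([C:9](C)=O)[C@@H:1](C)[OH:7]`.

What has to happen can be read from the drawn structures. C9-C3 forms, which puts the acetyl group on the middle carbon. O7-C1 forms, which puts the hydroxyl group on the neighbouring carbon. C9-O7 breaks, and the acid is thereby split across the allene. C1-C3 drops to a single bond. The product is `C=C(C(C)=O)[C@@H](C)O`.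

That much is bookkeeping, and it leaves open what a sceptic wants to know. Do the bonds change together or one after the other? Where on the path does the transition state lie? How high is it?

Before any figure is accepted, its meaning has to be fixed. On bonding, the bond orders are of Wiberg's kind, in the IAO basis. On energy, energies are given in electronic energy at B3LYP-D3(BJ)/def2-SVP in the gas phase, unless something else is named, and a barrier is counted from the complex of the two partners.

Now the walk can start at the reactant end. The thing to check is how close C9 stands to C3, how close O7 stands to C1, and whether the acid still holds its own hydroxyl group. In the calculation, 26% into the stretch of the path in which the bonds change, the electronic energy at B3LYP-D3(BJ)/def2-SVP in the gas phase stands at 45.8 kcal/mol above the complex of the two partners; C9-C3 is 2.03 Å long (bond order 0.25), O7-C1 is 2.35 Å long (0.03), C9-O7 is 1.44 Å long (0.88).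

The next thing to know is the position of the top. According to the computed path, the transition state lies at 50% of the stretch of the path in which the bonds change. Is the sequence of the bond changes settled over the path as a whole? For the two new bonds it is: along the path O7-C1 lags behind C9-C3. For the new carbon-carbon bond and the one that is given up, along the path C9-C3 changes before C9-O7. A sceptic also asks whether there is a pause anywhere on the way; along the path the bonds change in one stage.

Then the height. The optimised saddle point stands for a barrier of 59.6 kcal/mol in electronic energy above the complex of the two partners at B3LYP-D3(BJ)/def2-SVP in the gas phase. Does one method's word suffice? A second energy evaluation on the same geometry yields a barrier of 62.7 kcal/mol in electronic energy above the complex of the two partners at ωB97M-V/def2-TZVP//B3LYP-D3(BJ)/def2-SVP in the gas phase.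

What remains is the product end of the path. The points to inspect are the same three distances, with attention to what is left between C9 and O7 and to where the energy stands. Near the close, 98% into the stretch of the path in which the bonds change, the electronic energy at B3LYP-D3(BJ)/def2-SVP in the gas phase stands at 7.9 kcal/mol above the complex of the two partners; C9-C3 is 1.51 Å long (bond order 0.93), O7-C1 is 1.46 Å long (0.92), C9-O7 is 2.15 Å long (0.08).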